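In the reaction `CO[C:6]1=[N:9][C@H:7](COC(C)=O)[CH2:3]1>>CO[C:6](/[N:9]=[CH:7]/COC(C)=O)=[CH2:3]`, a methoxy group sits on C6 and an acetoxymethyl group on C7, the two ring carbons next to N9. The step drawn here, read from left to right, is a four-electron ring opening of a 1-azetine. The reactant holds a ring of four atoms, linked in the sequence C6, N9, C7, C3 and back to C6. C6 carries the double bond to N9, the single bond to C3 and the methoxy oxygen, and it bears no hydrogen. N9 bears no hydrogen and no substituent: it is bonded to C6 and C7 alone. C7 bears one hydrogen and the acetoxymethyl group, a methylene joined through oxygen to an acetyl group, and it is the one stereocentre drawn. C3 is a ring methylene with two hydrogens and no substituent, bonded to C6 and C7. All four bonds of the ring appear among the changes, while the methoxy group and the acetoxymethyl group stand unchanged in the product. C3-C7 breaks, and the ring opens. C3-C6 rises to a double bond, and C3 is now a terminal methylene. N9-C7 rises to a double bond, and C7, with its hydrogen and the acetoxymethyl group, is no longer a stereocentre. C6-N9 drops to a single bond, and N9 now links the two double bonds of an open chain. No new bond joins atoms that were apart, and no atom is gained or lost, so reactant and product are isomers. Both barriers count from the reactant at its lowest located minimum, at B3LYP-D3(BJ)/def2-SVP, with geometries and harmonic frequencies of that level, as an ideal gas at 298.15 K and 1 atm; in this class one molecule passes through the saddle point. The Gibbs free energy of activation is the electronic barrier plus the changes in zero-point energy and thermal enthalpy, plus the entropy term, which is minus the temperature times the change in entropy. The barrier goes from 35.7 kcal/mol in electronic energy to 33.2 kcal/mol in free energy: by -2.5 kcal/mol. By itself the entropy term is -0.3 kcal/mol: on one molecule's way to the saddle point, translation and nearly all rotation stay as they were. In the 329 reactions counted for this class the median correction is -1.6 kcal/mol, four in five from -2.4 kcal/mol to -1.1 kcal/mol; here it lies under that range. What to try on a further reaction of the class: take off 1.6 kcal/mol, allow a margin of 0.8 kcal/mol; at least four cases in five stayed inside that. What the median correction gives here, 34.1 kcal/mol, misses the computed 33.2 kcal/mol by 0.9 kcal/mol: outside the margin.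

How often such an estimate holds was counted on some computed cases of the class; for further cases it may hold less often.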